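What stands on the reacting atoms, before anything is claimed about them? In `O=[C:9]=[CH:3]Cl` C3 carries a chlorine and a hydrogen and is doubly bonded to C9, and C9 carries a second oxygen, also by a double bond. In `COC(OC)[CH:5]=[O:8]` C5 carries a hydrogen and a carbon with two methoxy groups, and it is doubly bonded to O8. The chlorine therefore stands directly on a reacting atom, while the methoxy groups stand one carbon away from C5. The change as drawn is `O=[C:9]=[CH:3]Cl.COC(OC)[CH:5]=[O:8]>>COC(OC)[C@@H:5]1[C@H:3](Cl)[C:9](=O)[O:8]1`. The step drawn here, read from left to right, is a [2+2] cycloaddition of a ketene with a carbonyl compound to a beta-lactone.

What has to happen, going by the drawing alone? C3-C5 forms and C9-O8 forms. C3-C9 drops to a single bond, and C5-O8 drops to a single bond. The ring drawn in `COC(OC)[C@H]1OC(=O)[C@H]1Cl` has four members, with the chlorine still on its carbon and the second oxygen now a carbonyl oxygen on the ring. Does the drawing say in what sequence the new bonds arise, or what that costs? It shows connections and nothing else, and at this stage only an expectation can be offered.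

The forecaster reasoned that C9 should be the electrophilic site, with the chlorine on C3 making it still poorer in electrons. The forecaster reasoned that the lone pairs of O8 should attack C9. It reasoned that C3 would gain enolate-like character only after that attack, and, mistakenly, that C5 would become electrophilic only once O8 had engaged; an aldehyde carbon is electrophilic from the start. The forecaster concluded that C9-O8 would change before C3-C5. The forecaster pictured a path in two stages under a single transition state. It judged that the transition state would be central, with one bond partly formed and the other barely begun. The forecaster argued that the barrier should carry the cost of charge separation with nothing to stabilise it, and that the chlorine would help.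

Each of these claims needs a number, and a number needs a convention. What follows is electronic energy at B3LYP-D3(BJ)/def2-SVP in the gas phase wherever nothing else is named, with each barrier counted from the complex of the two partners. The bond orders are of Wiberg's kind, in the IAO basis.

The quantities to watch are the two distances C3-C5 and C9-O8, with the energy beside them. 1% into the stretch of the path in which the bonds change, the electronic energy at B3LYP-D3(BJ)/def2-SVP in the gas phase stands at 13.5 kcal/mol above the complex of the two partners; C3-C5 is 2.54 Å long (bond order 0.06), C9-O8 is 2.35 Å long (0.06).

Where on this stretch does the summit stand? The transition state lies at 26% of the stretch of the path in which the bonds change. As to the position of the saddle point, the blind forecast that the transition state would be central does not hold: judged by how far the bond changes have come, the transition state is early.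

What do the two new bonds look like in that neighbourhood? 25% into the stretch of the path in which the bonds change, the electronic energy at B3LYP-D3(BJ)/def2-SVP in the gas phase stands at 22.2 kcal/mol above the complex of the two partners; C3-C5 is 2.24 Å long (bond order 0.28), C9-O8 is 1.93 Å long (0.32). Can the one be set against the other at the saddle point itself? At the transition state, C9-O8 and C3-C5 are about equally far along. They are thus more evenly advanced than in the forecast, which had one partly formed and the other barely begun.

How high is the summit, then? The climb comes out as a 22.2 kcal/mol barrier in electronic energy above the complex of the two partners at B3LYP-D3(BJ)/def2-SVP in the gas phase. Beside it stands a 23.7 kcal/mol barrier in electronic energy above the complex of the two partners at ωB97M-V/def2-TZVP//B3LYP-D3(BJ)/def2-SVP in the gas phase. The blind forecast of 28.0 kcal/mol for the barrier in electronic energy above the complex of the two partners at B3LYP-D3(BJ)/def2-SVP in the gas phase came out 5.8 kcal/mol too high.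

One place on the path is a thin basis for any claim about sequence, and the sceptic wants the whole stretch. How do the two new bonds compare across it? C9-O8 is half changed at 35% of the stretch of the path in which the bonds change, and C3-C5 is half changed at 36% of that stretch. The blind forecast that C9-O8 would change before C3-C5 along the path stays open: the calculation does not settle it.

On the shape of the path, the forecast that the path would run in two stages does not hold: the path runs in one stage.

That leaves the far side of the summit. What do the two distances look like at the close of the stretch? 100% into the stretch of the path in which the bonds change, the electronic energy at B3LYP-D3(BJ)/def2-SVP in the gas phase stands at 18.0 kcal/mol below the complex of the two partners; C3-C5 is 1.59 Å long (bond order 0.94), C9-O8 is 1.39 Å long (0.98). At 100% of that stretch the path is not yet at its end: the energy there lies 12.3 kcal/mol above the minimum at the product end of the path. The calculation gives a -30.3 kcal/mol reaction energy in electronic energy between the minima at the two ends of the path at B3LYP-D3(BJ)/def2-SVP in the gas phase.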